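`CC(=O)/[CH:6]=[N+:7](/C)[O-:4].CN(C)[C:1]#[N:5]`

We have C6-N5 and O4-C1 to make on this board, and the reaction as drawn is `CC(=O)/[CH:6]=[N+:7](/C)[O-:4].CN(C)[C:1]#[N:5]>>CC(=O)[C@H:6]1[N:7](C)[O:4][C:1](N(C)C)=[N:5]1`. As drawn, from left to right, this step is a 1,3-dipolar cycloaddition of a nitrone to a cyano group. The drawing asks for no bond to vanish outright. What it asks for on top of the two new bonds is this: C6-N7 drops to a single bond, and N5-C1, a triple bond on the left, stands as a double bond on the right. N7-O4 is drawn single on both sides.

Now the partners, atom by atom. On the left we write `CC(=O)/[CH:6]=[N+:7](/C)[O-:4]`. C6 carries one hydrogen and the acetyl group and is double-bonded to N7. N7 carries a methyl group and O4, and the formal charges sit on these two atoms, plus on N7 and minus on O4. Next to it goes `CN(C)[C:1]#[N:5]`. C1 carries the dimethylamino group and is triple-bonded to N5. On the right we write `CC(=O)[C@H:6]1[N:7](C)[O:4][C:1](N(C)C)=[N:5]1`. Its five-membered ring runs C6, N7, O4, C1, N5 and back to C6, with the acetyl group still on C6, the methyl group still on N7 and the dimethylamino group still on C1. The formal charges are gone.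

We leave three things open: the place of the transition state, its height, and the order in which the two new bonds change. Before any number goes on the board, we fix our terms: energies are given in electronic energy at B3LYP-D3(BJ)/def2-SVP in the gas phase and a barrier is counted from the complex of the two partners, unless something else is named. Likewise, charges are IAO charges and bond orders are Wiberg bond orders in the IAO basis.

We put a finger on C6 and N5, and a second on O4 and C1. 4% of the way along the stretch of the path in which the bonds change, the electronic energy at B3LYP-D3(BJ)/def2-SVP in the gas phase lies 9.6 kcal/mol above the complex of the two partners; C6-N5 measures 2.53 Å (bond order 0.05), O4-C1 measures 2.45 Å (0.07).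

Where does the transition state lie? The transition state is reached at 48% of the stretch of the path in which the bonds change. How high does it stand? The calculation gives a 19.8 kcal/mol barrier at B3LYP-D3(BJ)/def2-SVP in the gas phase, in electronic energy, above the complex of the two partners. Beside it we write a 20.1 kcal/mol barrier at ωB97M-V/def2-TZVP//B3LYP-D3(BJ)/def2-SVP in the gas phase, in electronic energy, above the complex of the two partners. At the transition state the reacting atoms form a ring of five atoms, and the carbonyl group on C6 stands s-trans, its oxygen on the side of its bond to C6 away from the double bond C6-N7.

How far have the two forming bonds come at that point? At the transition state the two forming bonds stand, on average, at 35% of their change in bond order; under 40% counts as early and over 60% as late, so it is early; the per cent of the stretch measures something else, the place on the way. Do C6-N5 and O4-C1 change together or one after the other? Along the path C6-N5 and O4-C1 change together. The path runs in one stage.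

Back to the same atoms, C6 and N5, O4 and C1. 98% of the way along the stretch of the path in which the bonds change, the electronic energy at B3LYP-D3(BJ)/def2-SVP in the gas phase lies 14.6 kcal/mol below the complex of the two partners; C6-N5 measures 1.48 Å (bond order 0.97), O4-C1 measures 1.42 Å (0.96). The point at 98% of that stretch is not the path's end: its energy stands 6.4 kcal/mol above the minimum at the product end of the path. The calculation gives a reaction energy of -21.0 kcal/mol at B3LYP-D3(BJ)/def2-SVP in the gas phase, in electronic energy, between the minima at the two ends of the path.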